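`Fc1ccc([C:9]#[N+:8][O-:1])cc1.COC[C:5]#[CH:4]`

When I plan a ring closure like this one, I look at what hangs on each reacting atom. In the first partner, C9 carries a benzene ring with a fluorine on the carbon opposite, and C9 is joined by a triple bond to N8. N8 holds a formal plus charge and is bonded to O1, which holds a formal minus charge. In the second partner, the triple bond runs between C4 and C5. C4 carries a hydrogen, while C5 carries a methylene group with a methoxy group on it. Neither the fluorine nor the methoxy oxygen is among the reacting atoms.

The reaction as drawn is `Fc1ccc([C:9]#[N+:8][O-:1])cc1.COC[C:5]#[CH:4]>>COC[c:5]1[o:1][n:8][c:9](-c2ccc(F)cc2)[cH:4]1`. The step drawn here, read from left to right, is a 1,3-dipolar cycloaddition of a nitrile oxide to an alkyne.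

Reading the drawing, two bonds form: C9-C4 and O1-C5. O1 stays joined to N8, and the atoms O1, N8, C9, C4 and C5 make up a ring of five. No atom is lost from either partner, and the hydrogen stays on C4. In the drawn ring C4 stands between C9 and C5, so the fluorinated benzene ring and the methoxymethyl arm sit on the two carbons either side of it. The formal charges on N8 and O1 are gone from the drawing on the right.

Three things are open for anyone planning this step: the place of the transition state, the progress of the new bonds there, and the height of the climb.

What follows is electronic energy at B3LYP-D3(BJ)/def2-SVP in the gas phase, with each barrier counted from the complex of the two partners, wherever nothing else is named. The bond orders are of Wiberg's kind, in the IAO basis.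

In the calculation, the atom pairs to watch are C9 with C4 and O1 with C5. The point at 2% of the stretch of the path in which the bonds change has an electronic energy at B3LYP-D3(BJ)/def2-SVP in the gas phase of 10.4 kcal/mol above the complex of the two partners, with 2.49 Å for C9-C4 (bond order 0.07), 2.56 Å for O1-C5 (0.06).

Where does the transition state lie? The transition state is reached at 23% of the stretch of the path in which the bonds change.

How far have the two new bonds come at that point? At the transition state the two forming bonds stand, on average, at 19% of their change in bond order; under 40% counts as early and over 60% as late, so it is early; the per cent of the stretch measures something else, the place on the way.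

How high is the climb? The calculation finds a barrier that comes to 14.4 kcal/mol above the complex of the two partners, in electronic energy at B3LYP-D3(BJ)/def2-SVP in the gas phase. Beside it stands a barrier that comes to 17.0 kcal/mol above the complex of the two partners, in electronic energy at ωB97M-V/def2-TZVP//B3LYP-D3(BJ)/def2-SVP in the gas phase. The path runs in one stage.

Now back to the same atom pairs, C9 with C4 and O1 with C5. The point at 97% of the stretch of the path in which the bonds change has an electronic energy at B3LYP-D3(BJ)/def2-SVP in the gas phase of 58.8 kcal/mol below the complex of the two partners, with 1.48 Å for C9-C4 (bond order 1.17), 1.47 Å for O1-C5 (1.04).

The path goes on beyond the point at 97% of that stretch: the energy there is still 18.8 kcal/mol above the minimum at the product end of the path. The calculation gives a -77.6 kcal/mol reaction energy between the minima at the two ends of the path, in electronic energy at B3LYP-D3(BJ)/def2-SVP in the gas phase.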